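Which groups sit on or next to the reacting atoms? The step as drawn is `Cl[C:7]#[N+:8][O-:1].FC(F)(F)Oc1ccc([C:9]#[N:3])cc1>>FC(F)(F)Oc1ccc(-[c:9]2[o:1][n:8][c:7](Cl)[n:3]2)cc1`. As drawn, from left to right, this step is a 1,3-dipolar cycloaddition of a nitrile oxide to a nitrile.

What does each molecule bring? In `[O-:1][N+:8]#[C:7]Cl` a chlorine atom sits on C7, and C7 is joined by a triple bond to N8. N8 carries a formal positive charge and bears O1, which carries a formal negative charge. In `[N:3]#[C:9]c1ccc(OC(F)(F)F)cc1` the triple bond runs between C9 and N3. N3 is the end of the chain and bears nothing further. C9 is bonded to a benzene ring, and that ring carries a trifluoromethoxy group at the position opposite the cyano group.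

Which atoms join? The labels pair the ends of the two molecules: C7 bonds to N3, and O1 bonds to C9. C7-N3 and O1-C9 are thus the two new bonds. At the saddle point the reacting atoms form a ring of five atoms.

What becomes of the bonds already there? C7-N8 drops to a double bond, and N3-C9 drops to a double bond. N8-O1 is drawn as a single link on both sides of the reaction.

What is new in the product? `FC(F)(F)Oc1ccc(-[c:9]2[n:3][c:7](Cl)[n:8][o:1]2)cc1` holds a new five-membered oxadiazole ring and carries no formal charge. N3 and N8 bear no substituent. C7 bears the chlorine, and C9 bears the benzene ring with its trifluoromethoxy group.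

Both barriers are electronic energies in the gas phase, counted from the separated molecules, on geometries from B3LYP-D3(BJ)/def2-SVP. This step's barrier reads 13.4 kcal/mol at M06-2X/def2-TZVP and 10.2 kcal/mol at ωB97M-V/def2-TZVP, a move by -3.2 kcal/mol. The 56 steps of its class computed alike show -2.9 kcal/mol in the median for that change, eight of ten between -3.3 kcal/mol and -2.1 kcal/mol: this step lies inside that span. In eight of ten or more of these steps the class's median, added to the barrier at M06-2X/def2-TZVP, gave the barrier at ωB97M-V/def2-TZVP to within 0.8 kcal/mol: on a next step of the class computed alike allow for that much. On this step itself 13.4 kcal/mol with the median added gives 10.5 kcal/mol, 0.3 kcal/mol from the 10.2 kcal/mol at ωB97M-V/def2-TZVP: within that allowance; taken as it is, the barrier at M06-2X/def2-TZVP misses that at ωB97M-V/def2-TZVP by 3.2 kcal/mol; this step is itself among the 56 steps counted.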